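On seeing the structures, the forecaster thought of a cyclic fragmentation that should run through one transition state. Let us put the reactant `C[C:6](N)([OH:5])[CH2:1][CH2:2][C:4](C)(C)C` on the board and read it for ourselves. O5 carries H5 and sits on C6, which also bears a methyl group and an amino group. C6 is bonded to C1, C1 to C2, and C2 to C4, which bears three methyl groups. On the product side we have three molecules: `C[C:6](N)=[O:5]`, `C[CH:4](C)C` and `[CH2:1]=[CH2:2]`. Setting the two pictures side by side, C4-H5 forms, O5-H5 breaks, C6-C1 breaks and C4-C2 breaks. C6-O5 rises to a double bond, and C1-C2 rises to a double bond. The reacting atoms form a ring of six atoms at the transition state.

Now the reasoning behind the guesses. The forecaster reasoned that the nitrogen lone pair on C6 would stabilise the developing carbonyl, and it reasoned that this should make the C6-C1 cleavage cheaper and the hydrogen transfer easier. The forecaster argued that C4 should take up H5 readily as a tertiary centre. The forecaster judged that loosening strong carbon-carbon single bonds against only partial compensation from the new double bonds should be costly, but it thought that the amide and the tertiary carbon would trim the barrier. For the geometry, it expected C6-C1 to be considerably stretched though not broken. It expected H5 to sit roughly between its two partners. The forecaster concluded that the transition state would be central, since it pictured bond breaking and hydrogen transfer as about equally advanced.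

We turn to the saddle point itself, beginning with distances. The calculation gives C4-H5 at 1.34 Å and O5-H5 at 1.37 Å and C6-C1 at 1.79 Å and C4-C2 at 2.47 Å at the transition state. For anything beyond distances we need a convention: the charges are IAO charges and the bond orders are of Wiberg's kind, in the IAO basis, at B3LYP-D3(BJ)/def2-SVP on the data set's geometries. On the carbon skeleton of the ring: the bond order of C6-C1 at the transition state, 0.64, is larger than that of C4-C2, 0.30. On how much of its change each has made: C6-C1 stands at 35% of its change in bond order at the transition state, and C4-C2 stands at 69% of its change in bond order. For the hydrogen and its two partners: O5-H5 stands at 62% of its change in bond order, and C4-H5 stands at 52% of its change in bond order. The calculation also gives a C6-O5 bond order of 1.24 and a C1-C2 bond order of 1.33. Across the ring: on average the four forming and breaking bonds stand at 55% of their change in bond order.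

Next we ask how high this saddle point stands, and we fix our terms: energies are given in electronic energy at B3LYP-D3/TZVP in the gas phase, unless something else is named, and a barrier is counted from the reactant as the data set optimised it on its own. The energies are the RGD1 data set's own, at B3LYP-D3/TZVP; the set assigned the saddle point to this reaction with a trained classifier and reports no path followed from it at a DFT level; bond orders and charges are ours, at B3LYP-D3(BJ)/def2-SVP on the data set's geometries. The calculation gives a barrier of 92.1 kcal/mol in electronic energy at B3LYP-D3/TZVP in the gas phase (above the reactant as the data set optimised it on its own). For the balance between the two sides it gives a 14.8 kcal/mol reaction energy in electronic energy at B3LYP-D3/TZVP in the gas phase (between the molecules of the two sides, each as the data set optimised it on its own). For the back reaction it gives a reverse barrier of 77.4 kcal/mol in electronic energy at B3LYP-D3/TZVP in the gas phase (above the separate products, each as the data set optimised it on its own).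

Now the verdicts, item by item. On the height: the blind forecast of 46.0 kcal/mol for the barrier in electronic energy at B3LYP-D3/TZVP in the gas phase (above the reactant as the data set optimised it on its own) was 46.1 kcal/mol too low. On the oxygen-hydrogen distance: the blind forecast of 1.20 Å for O5-H5 at the transition state was 0.17 Å too short. On the carbon-carbon distance next to the amino carbon: the forecast of 2.15 Å for C6-C1 was 0.36 Å too long. On the look of the saddle point: the blind forecast that the transition state would be central holds: the saddle point is central.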